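`Fc1ccc([N:3]=[N+:7]=[N-:9])cc1.CCC[C:1]#[C:6]C`

The ring to watch has five atoms: N3, N7 and N9 of the azide, and C1 and C6 of the alkyne. All of them carry their labels in the reaction as drawn: `Fc1ccc([N:3]=[N+:7]=[N-:9])cc1.CCC[C:1]#[C:6]C>>CCC[c:1]1[n:9][n:7][n:3](-c2ccc(F)cc2)[c:6]1C`. The step drawn here, read from left to right, is a 1,3-dipolar cycloaddition of an azide to an alkyne.

I read a drawing like this the way I read any scheme before weighing out reagents, starting on the left. The azide is a run of three nitrogens attached to a benzene ring through N3, and that ring has a fluorine para to N3. N7, in the middle of the run, carries the formal plus charge, and N9, at its tip, carries the formal minus charge. The alkyne is an internal one: C6 carries a methyl group, C1 carries a propyl group, and a triple bond joins the two. Neither alkyne carbon has a hydrogen on it.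

On the right, the two molecules have become one, and every atom of both is still there. The new ring reads N3, N7, N9, C1, C6 and back to N3, so it holds three nitrogens and two carbons. The drawing asks for two new bonds, N3-C6 and N9-C1. N3, with its fluorophenyl group, ends up next to C6 and its methyl group. N9 ends up next to C1 and its propyl group. N7 stays between N3 and N9 and gains no new partner.

That is what the structures give. The energies and the bonds along the path come from the calculation, read from the left side toward the right. For the numbers ahead, the level is B3LYP-D3(BJ)/def2-SVP in the gas phase, the energies are given in electronic energy and a barrier is counted from the complex of the two partners, unless something else is named. For the bonds, the bond orders are of Wiberg's kind, in the IAO basis and the charges are IAO charges.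

Take the two pairs of atoms that the drawing joins, N3 with C6 and N9 with C1. 4% into the stretch of the path in which the bonds change, the electronic energy at B3LYP-D3(BJ)/def2-SVP in the gas phase stands at 17.2 kcal/mol above the complex of the two partners; N3-C6 is 2.52 Å long (bond order 0.07), N9-C1 is 2.43 Å long (0.09).

How high is the climb along this path? The calculation finds a barrier of 22.2 kcal/mol in electronic energy above the complex of the two partners at B3LYP-D3(BJ)/def2-SVP in the gas phase. Beside it stands a barrier of 26.4 kcal/mol in electronic energy above the complex of the two partners at ωB97M-V/def2-TZVP//B3LYP-D3(BJ)/def2-SVP in the gas phase.

Where on the path does the transition state lie? 28% of the stretch of the path in which the bonds change lies before the transition state. By the bond orders, the two forming bonds have made 22% of their change in bond order at the transition state, on average: by that measure (under 40% early, over 60% late) it is early; where it lies on the way, in per cent of the stretch, is another measure. Along the path the bonds change in one stage.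

Now look again at N3 and C6, and at N9 and C1. 76% into the stretch of the path in which the bonds change, the electronic energy at B3LYP-D3(BJ)/def2-SVP in the gas phase stands at 14.6 kcal/mol below the complex of the two partners; N3-C6 is 1.77 Å long (bond order 0.86), N9-C1 is 1.48 Å long (1.08). The point at 76% of that stretch is not the path's end: its energy stands 47.0 kcal/mol above the minimum at the product end of the path. The step has a reaction energy that comes to -61.6 kcal/mol in electronic energy between the minima at the two ends of the path at B3LYP-D3(BJ)/def2-SVP in the gas phase.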